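A: Here is the step: `[RhH2+:8]<-1<-2(<-[OH:5]C)(<-[P:2](C)(C)c3ccccc3[P:3]2(C)C)<-[CH2:4]=[CH:7]1C[O:6]n1c2cc(ccc2nc1C=C)C>>[RhH+:8]<-1(<-[OH:5]C)([C@@H:7](C[O:6]n2c(C=C)nc3c2cc(C)cc3)[CH3:4])<-[P:2](c2ccccc2[P:3]1(C)C)(C)C`

B: C4-H8 forms, and Rh8-H8 and Rh8-C4 pass into an agostic contact.

A: What happens here is an insertion of an alkene into one rhodium-hydrogen bond of a cationic dihydride.

B: All the figures below share one origin. OrbMol v2 (a neural network potential) provided coordinates and energies.

A: Let us read the drawing first. Arrows mark atoms through which ligands lend electrons to the metal, and neighbouring carbons with arrows are held side-on as one unit.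

B: At the start Rh8 holds bis(dimethylphosphino)benzene and methanol. Each phosphorus carries two methyl groups, and a benzene ring links P2 to P3, giving a chelate ring with Rh8. A further hydride stays on Rh8 in both drawings.

A: The complex holds one positive charge overall, and the counterion was left out.

B: The alkene joins C4 to C7, and C7 carries a methylene group. That group leads through O6 to a ring nitrogen of a benzimidazole, which bears a vinyl group on its carbon between the nitrogens and a methyl group on its benzene ring.

A: In the second drawing C7 sits on Rh8, and C4 has become a methyl carbon that holds the former H8. The drawing leaves questions open. How does the alkene stand toward H8 at the start? Does H8 part from the metal entirely? Does the methanol stay in touch with O6?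

B: At the start the alkene is already lined up with the bond from Rh8 to H8. The drawing omits it, but at the end H8 and C4 are still held by Rh8, an agostic contact. The contact H5···O6 is 1.8 Å at all three points.

A: How do the bonds around H8 and C4 run across the three points?

B: Rh8-H8 comes to 1.61 Å in the transition state, against 1.58 Å in the reactant form and 1.86 Å in the product form. In the reactant form Rh8-C4 is 2.25 Å, at the saddle point 2.24 Å, in the product form 2.34 Å. C4-H8 is 1.18 Å in the product form. The saddle-point length of C4-H8 is left out, as the method fixes it less well.

A: What happens at C7?

B: Rh8-C7 passes from 2.16 Å in the transition structure to 2.07 Å in the product form. C7-C4 passes from 1.38 Å in the reactant form to 1.42 Å at the saddle and to 1.50 Å in the product form. The angle C7-Rh8-H8 passes from about 100° through about 85° at the saddle point to 69°.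

A: And the phosphorus atoms?

B: Rh8-P3 passes from 2.35 Å through 2.32 Å at the saddle to 2.22 Å. Rh8-P2 reads 2.29 Å at the transition state, against 2.26 Å in the reactant form and 2.34 Å in the product form.

A: On to the energies. OrbMol v2 approximates ωB97M-V/def2-TZVPD, and a small network trained at that level on like steps corrected its electronic energies.

B: Add one note. Zero-point energy is left out of the electronic energies, and a hydrogen moves in this step.

A: Numbers mean gas-phase electronic energy, measured from the starting minimum.

B: The step needs a barrier that comes to 2.1 kcal/mol.

A: The barrier belongs to one starting conformer.

B: One arrangement of the ligands was computed.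

A: The profile also carries a return barrier of 7.4 kcal/mol. The second minimum sits 5.3 kcal/mol below the first.

B: In one direction, forward or back, the barrier lies near the method's error.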